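A: Here is the step: `C[C:2](=O)[C@@:5]1(C)[CH:4]=[CH:3][C:1](c2ccc(C#N)cc2)=[CH:9]1>>C[C:2](=O)[C@@H:4]1[C:5](C)=[CH:9][C:1](c2ccc(C#N)cc2)=[CH:3]1`.

B: What came to mind first, from the structures alone?

A: The forecaster pictured a bridged passage, with the carbonyl carbon C2 partly bonded to both C4 and C5. The migrating group was thought to stay on one face of the ring.

B: Read me the drawing before we go on.

A: C2 is the carbonyl carbon of an acyl group, and it starts on C5, a ring carbon that also bears a methyl group. C4 is the ring neighbour of C5, and C1 carries the cyanophenyl group. C2-C4 forms and C2-C5 breaks. C5-C9 rises to a double bond and so does C3-C1. C4-C3 drops to a single bond, as does C1-C9.

B: What kind of step does that make?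

A: The step drawn here, read from left to right, is a [1,5]-sigmatropic shift of an acyl group around a cyclopentadiene ring.

B: How high should the climb be, to somebody holding only these drawings?

A: The forecaster reasoned that the carbonyl pi system could interact with the diene pi system in the bridged arrangement. That should put the barrier below that of a simple alkyl shift and of the corresponding hydrogen shift. The aryl group on C1 should have only a modest effect on it. The methyl on C5 should favour the product, since it would end on an alkene carbon there. Leaving the quaternary centre was expected to lower the barrier somewhat.

B: And the transition state it imagined?

A: The forecaster argued that a product more stable than the reactant should pull the transition state toward the reactant end. C2-C5 should be stretched and C2-C4 should still be the longer of the two. C2 would then stand closer to its origin than to its destination. The forecaster concluded that the transition state would be early.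

B: Then to the calculation. Where do its energies stand?

A: What follows is electronic energy at M06-2X/def2-TZVP on geometries from B3LYP-D3(BJ)/def2-SVP in the gas phase wherever nothing else is named, with each barrier counted from the minimum at the reactant end of the path. The step carries a -2.3 kcal/mol reaction energy in electronic energy between the minima at the two ends of the path at M06-2X/def2-TZVP//B3LYP-D3(BJ)/def2-SVP in the gas phase.

B: And the saddle point?

A: The saddle point has a single imaginary frequency of 521i cm-1. The climb to it comes out as a 23.9 kcal/mol barrier in electronic energy above the minimum at the reactant end of the path at M06-2X/def2-TZVP//B3LYP-D3(BJ)/def2-SVP in the gas phase. The blind forecast of 17.0 kcal/mol for the barrier in electronic energy above the minimum at the reactant end of the path at M06-2X/def2-TZVP//B3LYP-D3(BJ)/def2-SVP in the gas phase was 6.9 kcal/mol too low.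

B: Now the bond that breaks. What does the structure show?

A: The optimised reactant has C2-C5 measuring 1.55 Å at the reactant end of the path, and the saddle point has C2-C5 measuring 2.01 Å at the transition state. On this distance, the forecast of 2.08 Å for C2-C5 was 0.07 Å too long, which counts as a hit.

B: And the bond that forms?

A: Coming from the other side, the product has C2-C4 measuring 1.54 Å at the product end of the path, and the saddle point has C2-C4 measuring 1.99 Å at the transition state. The forecast of 2.22 Å for C2-C4 was 0.23 Å too long. C2-C4 at the transition state, 1.99 Å, and C2-C5, 2.01 Å, are about the same.

B: How does the imaginary mode share the motion between them?

A: Of the stretching of the two forming and breaking bonds in the imaginary mode, C2-C4 makes up 51%.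

B: How far has each bond come in terms of order?

A: The charges are IAO charges and the bond orders are of Wiberg's kind, in the IAO basis, at B3LYP-D3(BJ)/def2-SVP. The saddle point holds a bond order of 0.37 for C2-C4 at the transition state and a bond order of 0.36 for C2-C5. In the ring it holds a bond order of 1.35 for C5-C9 and a bond order of 1.39 for C4-C3. Next come a bond order of 1.35 for C3-C1 and a bond order of 1.38 for C1-C9. C2-C4 has covered 38% of the way to its product bond order, and C2-C5 has covered 61% of the way to its product bond order.

B: And the look of the whole passage?

A: Along the path the bonds change in one stage. The two forming and breaking bonds have made 49% of their change in bond order on average at the transition state. The blind forecast that the transition state would be early does not hold: this is a central transition state.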